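Here is the drawing, with a substituted phenyl ring on one reacting carbon and an ethyl group on another: `COc1ccc([C:3]#[N+:9][CH2-:5])cc1.CC[C:8]#[CH:6]>>CC[C:8]1=[CH:6][C:3](c2ccc(OC)cc2)=[N:9][CH2:5]1`.

The step drawn here, read from left to right, is a 1,3-dipolar cycloaddition of a nitrile ylide to an alkyne.

The nitrile ylide is `COc1ccc([C:3]#[N+:9][CH2-:5])cc1`, a chain of three atoms: C3, N9 and C5. C3 bears a phenyl ring, and that ring carries a methoxy group para to C3. C3 is joined to N9 by a triple bond as drawn. N9 holds the formal positive charge and bears no group of its own, only its links to C3 and C5. C5 is a methylene end, with two hydrogens and the formal negative charge.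

The alkyne is `CC[C:8]#[CH:6]`, a terminal one. C6 is its end carbon and bears one hydrogen. C8 is its inner carbon and bears the ethyl group. These two carbons share the triple bond of the molecule, and nothing else in this partner is unsaturated.

Two bonds form, and each joins an end of the three-atom chain to a carbon of the alkyne. C3-C6 is a new bond between the carbon with the phenyl ring and the carbon with the hydrogen. C5-C8 is a new bond between the methylene end and the carbon with the ethyl group.

The product is `CC[C:8]1=[CH:6][C:3](c2ccc(OC)cc2)=[N:9][CH2:5]1`, a neutral five-membered ring of four carbons and one nitrogen. In it, C6-C8 is a double bond where the alkyne had a triple bond. The carbon-nitrogen triple bond of the ylide is now a carbon-nitrogen double bond, and the formal charges are gone.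

B3LYP-D3(BJ)/def2-SVP for energies, geometries and harmonic frequencies alike, ideal gases at 298.15 K and 1 atm each; in this class two molecules meet at the saddle point, and barriers count from the separated molecules.

Added here are the changes in zero-point energy and thermal enthalpy and the entropy term, which is minus the temperature times the change in entropy.

7.2 kcal/mol in electronic energy, 18.8 kcal/mol in free energy: a correction of +11.6 kcal/mol.

The entropy term alone comes to +11.2 kcal/mol: at the saddle point two molecules move as one unit, and free motion has turned into vibration.

Four in five of 31 counted reactions of the class show a correction from +11.3 kcal/mol to +13.9 kcal/mol, median +12.4 kcal/mol; here it lies inside that range.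

For a further reaction of the class: its electronic barrier plus 12.4 kcal/mol, margin 1.5 kcal/mol: enough in at least four of five counted reactions.

Here: 7.2 kcal/mol plus 12.4 kcal/mol makes 19.6 kcal/mol, against 18.8 kcal/mol computed: 0.8 kcal/mol apart, inside the margin.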